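The forecaster had the drawing to work from: the two structures, the bonds that change, the level and the medium, with no number from the calculation to lean on. That is what a synthetic chemist has when a colleague sketches a substrate on a whiteboard. The reaction as drawn is `O=[N+]([O-])/[CH:5]=[CH:6]/[CH:7]=[CH:8]/CCCC[CH:2]=[CH2:1]>>O=[N+]([O-])[C@@H:5]1[CH2:1][C@H:2]2CCCC[C@@H:8]2[CH:7]=[CH:6]1`.

The step drawn here, read from left to right, is an intramolecular Diels-Alder reaction.

Read the left side atom by atom. A nitro group sits on C5. C5 is double-bonded to C6, C6 is singly bonded to C7, and C7 is double-bonded to C8. From C8 a chain of four methylene groups runs to C2, and C2 is double-bonded to the terminal carbon C1. On the right side, two new bonds have closed, C8-C2 and C5-C1. C7-C6 rises to a double bond, while C8-C7, C6-C5 and C2-C1 each drop to a single bond. The product has two six-membered rings. One is made of C5, C6, C7, C8, C2 and C1, and it holds the one remaining carbon-carbon double bond. The other is made of C2, C8 and the four methylene groups of the chain. The nitro group stays on C5.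

The forecaster reasoned that the nitro group would pull electron density out of the diene, but mistook C5 for the diene's electron-poor end, which is really the far carbon, C8. It expected C1 to be the more nucleophilic end of the alkene. The forecaster concluded that C5-C1 would be the shorter forming bond at the transition state. It reasoned that C8-C2 would join two internal carbons and that the tether would have to reach across to bring C2 over C8. The forecaster concluded that C8-C2 would be the longer bond. The forecaster reasoned that a plain alkene would polarize the reaction only weakly, and it expected a barrier in keeping with that. The forecaster judged that one bond fairly well formed and the other still long would put the transition state midway along the path. It concluded that the transition state would be central.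

Now to the climb from the open chain to the saddle point. Unless something else is named, barriers are counted from the minimum at the reactant end of the path and given in electronic energy, in the gas phase, at ωB97M-V/def2-TZVP//B3LYP-D3(BJ)/def2-SVP. The calculation gives a 20.0 kcal/mol barrier at ωB97M-V/def2-TZVP//B3LYP-D3(BJ)/def2-SVP in the gas phase, in electronic energy, above the minimum at the reactant end of the path. The blind forecast of 24.5 kcal/mol for the barrier in electronic energy above the minimum at the reactant end of the path at ωB97M-V/def2-TZVP//B3LYP-D3(BJ)/def2-SVP in the gas phase came out 4.5 kcal/mol too high. Beyond the saddle point the path runs on to the bicyclic product, and the whole step comes to a -48.3 kcal/mol reaction energy at ωB97M-V/def2-TZVP//B3LYP-D3(BJ)/def2-SVP in the gas phase, in electronic energy, between the minima at the two ends of the path.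

Now the saddle point itself. The two rings meet at C8-C2, and the ring fusion there is trans. Take the bond at the nitro-bearing carbon. It finishes as C5-C1 measuring 1.54 Å at the product end of the path, and the optimised structure of the saddle point has C5-C1 measuring 2.26 Å at the transition state. The forecast of 2.12 Å for C5-C1 came out 0.14 Å too short, which counts as a hit. The same question goes to the bond at the other end of the diene. It finishes as C8-C2 measuring 1.54 Å at the product end of the path, and the saddle point has C8-C2 measuring 2.29 Å at the transition state. The forecast of 2.58 Å for C8-C2 came out 0.29 Å too long. C8-C2 at the transition state, 2.29 Å, and C5-C1, 2.26 Å, are about the same.

Lengths are one measure, and the electrons give another. Charges are IAO charges and bond orders are Wiberg bond orders in the IAO basis, at B3LYP-D3(BJ)/def2-SVP. For the two bonds being made, the structure shows a C8-C2 bond order of 0.33 at the transition state and a C5-C1 bond order of 0.33. Along the four diene carbons the calculation has a C7-C6 bond order of 1.40, a C8-C7 bond order of 1.47 and a C6-C5 bond order of 1.44. The two alkene carbons share a C2-C1 bond order of 1.55. The path runs in one stage, and along the path C8-C2 and C5-C1 change together. The calculation assigns a synchronicity of 1.00 at the transition state. At the transition state, C8-C2 and C5-C1 are about equally far along. On average the two forming bonds stand at 33% of their change in bond order at the transition state. As to where the saddle point sits on the path, the blind forecast that the transition state would be central does not hold: the transition state is early.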